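Both paths set out from one molecule, `C[C@H]1C=C(c2ccco2)CC(=O)O1`, a six-membered cyclic ester. It has a methyl group on the ring carbon next to the ring oxygen and a furan ring on one carbon of the ring double bond.

Which bonds of this ring have to change? The labelled form, `C[C@H:1]1[CH:8]=[C:9](c2ccco2)[CH2:4][C:6](=O)[O:2]1`, lets the ring be walked atom by atom: from C1 to O2, on to the carbonyl carbon C6, then to the methylene carbon C4, to C9 with the furan ring, to C8, and back to C1. C4-C6 breaks and C1-O2 breaks, and C6 leaves with its two oxygens as carbon dioxide, `O=[C:6]=[O:2]`. O2-C6 rises to a double bond. C4-C9 rises to a double bond, and C8-C1 does too, while C9-C8 drops to a single bond. The furan ring stands on no list of changing bonds, and C1 keeps its methyl group. C4 ends as the methylene end of a diene.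

Where, then, is the fork? The list of changing bonds is common to both paths, and their products differ in double-bond geometry only. C1 is a stereocentre in the reactant and stops being one in either product. The new C8-C1 double bond has the methyl group on C1 and C9 on C8, and these two can stand on opposite sides of that bond or on one side. The E-alkene path runs `C[C@H:1]1[CH:8]=[C:9](c2ccco2)[CH2:4][C:6](=O)[O:2]1>>C/[CH:1]=[CH:8]/[C:9](c1ccco1)=[CH2:4].O=[C:6]=[O:2]`. The Z-alkene path runs `C[C@H:1]1[CH:8]=[C:9](c2ccco2)[CH2:4][C:6](=O)[O:2]1>>C/[CH:1]=[CH:8]\[C:9](c1ccco1)=[CH2:4].O=[C:6]=[O:2]`.

That leaves several questions open. Of the two bonds that break, which has come further at each transition state? Where on each path does that transition state stand? How high does each barrier stand, and what separates the two paths?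

Take the two breaking bonds on each path in turn. For the progress of the bonds, charges are IAO charges and bond orders are Wiberg bond orders in the IAO basis, at B3LYP-D3(BJ)/def2-SVP. Following the E-alkene path up to its saddle point and setting C1-O2 beside C4-C6, the calculation finds that C1-O2 is further along than C4-C6 at the E-alkene transition state. The same two bonds on the Z-alkene path can now be compared, and here C1-O2 is further along than C4-C6 at the Z-alkene transition state.

Where does each saddle point stand between the reactant and the products? In the optimised structures, the transition state is central in both paths.

What can be said when the two saddle points are set side by side, atom by atom, at the ends of the breaking bonds? The two paths are about the same in the share of its change in bond order that C4-C6 has made, the share of its change in bond order that C1-O2 has made, the charge on C4, the charge on C1, the charge on O2 and the charge on C6, all at the transition state.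

Now the energies. What follows is electronic energy at ωB97M-V/def2-TZVP on geometries from B3LYP-D3(BJ)/def2-SVP in the gas phase wherever nothing else is named, with each barrier counted from the reactant at its lowest located minimum. How high do the two saddle points stand above the common reactant? In the calculation, going from the E-alkene path to the Z-alkene path raises the barrier in electronic energy above the reactant at its lowest located minimum at ωB97M-V/def2-TZVP//B3LYP-D3(BJ)/def2-SVP in the gas phase by 9.9 kcal/mol, from 38.1 kcal/mol to 48.0 kcal/mol. With both barriers in the text, the fork can be settled: the E-alkene path is favoured over the Z-alkene path, of the paths computed.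

What about the far side of the two saddle points? Each path ends in carbon dioxide and a diene, and the two dienes differ only at the new C8-C1 double bond. The calculation has a reaction energy on the E-alkene path of 6.0 kcal/mol in electronic energy between the separate, relaxed molecules of the two sides at ωB97M-V/def2-TZVP//B3LYP-D3(BJ)/def2-SVP in the gas phase. Beside it stands a reaction energy on the Z-alkene path of 6.7 kcal/mol in electronic energy between the separate, relaxed molecules of the two sides at ωB97M-V/def2-TZVP//B3LYP-D3(BJ)/def2-SVP in the gas phase. For these two product sides, the reaction energy in electronic energy between the separate, relaxed molecules of the two sides at ωB97M-V/def2-TZVP//B3LYP-D3(BJ)/def2-SVP in the gas phase on the E-alkene path, 6.0 kcal/mol, and that on the Z-alkene path, 6.7 kcal/mol, are about the same.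

One last pair of barriers comes from the method that supplied the geometries, and for the reader to set beside the gap above, the barrier in electronic energy above the reactant at its lowest located minimum at B3LYP-D3(BJ)/def2-SVP in the gas phase on the Z-alkene path, 40.7 kcal/mol, is higher than that on the E-alkene path, 31.9 kcal/mol.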